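The bonds to be made in `C[C:5]#[N+:3][S-:9].N#CC[N:2]=[CH2:4]>>C[C:5]1=[N:3][S:9][N:2](CC#N)[CH2:4]1` are C5-C4 and S9-N2. The drawing shows no bond cut outright: C5-N3, a triple bond on the left, ends as a double bond, and C4-N2 drops to a single bond. Two molecules stand on the left. In one, C5 carries a methyl group and is triply bonded to N3, which bears a formal positive charge; N3 is joined to S9, which bears a formal negative charge. In the other, N2 carries a cyanomethyl group and is doubly bonded to the methylene end C4. The cyano group stays as drawn on both sides. With the two new bonds, the atoms C5, N3, S9, N2 and C4 close a five-membered ring, and the formal charges are gone from the drawing.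

As drawn, from left to right, this step is a 1,3-dipolar cycloaddition of a nitrile sulfide to an imine. This way round is computed here as a rival to the other one; whether partners of these two kinds take it in an experiment is not said here.

What does this step cost, and how far does that number depend on the level of theory? The saddle point and the minima on both sides were optimised at B3LYP-D3(BJ)/def2-SVP in the gas phase, and every other level here is a single point on those geometries. Unless something else is named, an energy here is an electronic energy at B3LYP-D3(BJ)/def2-SVP in the gas phase, and a barrier is counted from the separated molecules. Two questions are open. What does a change of basis set alone do to the barrier, and what does a change of both functional and basis set do to it? For the change of basis set, set against B3LYP-D3(BJ)/def2-SVP, B3LYP-D3(BJ)/6-31G(d)//B3LYP-D3(BJ)/def2-SVP moves the barrier, counted from the separated molecules, by 0.9 kcal/mol, which counts as about the same, both in electronic energy in the gas phase. For the change of both, set against B3LYP-D3(BJ)/def2-SVP, M06-2X/6-311+G(d,p)//B3LYP-D3(BJ)/def2-SVP raises the barrier, counted from the separated molecules, by 6.2 kcal/mol, both in electronic energy in the gas phase. Now the barriers themselves, beginning with the level of the geometry: the barrier in electronic energy above the separated molecules in the gas phase, always with the saddle point and the minima on both sides as optimised at B3LYP-D3(BJ)/def2-SVP, comes to 7.3 kcal/mol at B3LYP-D3(BJ)/def2-SVP, 8.2 kcal/mol at B3LYP-D3(BJ)/6-31G(d) and 13.5 kcal/mol at M06-2X/6-311+G(d,p).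

Next come the two ends of the path, the separated reactants and the ring `CC1=NSN(CC#N)C1`. How much energy lies between them? The calculation gives a reaction energy in electronic energy between the separate, relaxed molecules of the two sides at B3LYP-D3(BJ)/def2-SVP in the gas phase that comes to -30.1 kcal/mol. Beside it stands a reaction energy in electronic energy between the separate, relaxed molecules of the two sides at B3LYP-D3(BJ)/6-31G(d)//B3LYP-D3(BJ)/def2-SVP in the gas phase that comes to -29.6 kcal/mol. The third value is a reaction energy in electronic energy between the separate, relaxed molecules of the two sides at M06-2X/6-311+G(d,p)//B3LYP-D3(BJ)/def2-SVP in the gas phase that comes to -32.0 kcal/mol.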